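Bonds to make and break, by label, in `CC[C:2]#[N+:3][O-:5].C[C:9]#[CH:6]>>CC[c:2]1[n:3][o:5][c:9](C)[cH:6]1`.

As drawn, from left to right, this step is a 1,3-dipolar cycloaddition of a nitrile oxide to an alkyne.

Two bonds form: C2-C6 and O5-C9. Nothing breaks outright. The triple bonds C2-N3 and C6-C9 each stand in the product as bonds of the new ring. On the left is a chain of three atoms, C2, N3, O5, with a formal plus on N3, a formal minus on O5 and an ethyl group on C2. Its partner is propyne: C6 is the terminal carbon and carries the hydrogen, C9 bears the methyl group. Each new bond joins an end of the chain to an end of the alkyne: the ethyl-bearing carbon to the hydrogen-bearing carbon, the oxygen to the methyl-bearing carbon. The product is an uncharged five-membered ring, C2, N3, O5, C9, C6 in that order.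

All barriers rest on electronic energies from B3LYP-D3(BJ)/def2-SVP; nothing was optimised in a solvent model: the gas-phase geometries are kept, and the energy in such a model is computed on them as they are; the zero of every barrier is the separated molecules. From the gas phase to a conductor-like polarizable continuum model of toluene this step's barrier goes from 10.7 kcal/mol to 11.8 kcal/mol, and the shift is +1.1 kcal/mol. Across the 285 steps counted in this class, this change of medium moves the barrier by +1.1 kcal/mol in the median; +0.6 kcal/mol to +1.6 kcal/mol covers eight of ten steps; this step belongs to those counted and lies within that span. Should a further step of the class come up, the estimate of the barrier in the conductor-like model of toluene is the value in the gas phase plus 1.1 kcal/mol, in most cases within 0.5 kcal/mol, the span's greatest distance from the median; such a margin leaves the continuum model's own error aside. For the step at hand, 10.7 kcal/mol plus 1.1 kcal/mol gives 11.8 kcal/mol, the very value computed in the conductor-like model of toluene, to the tenth; had nothing been added, 1.1 kcal/mol would lie between the two.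

How often such an estimate holds was counted on some computed cases of the class; for further cases it may hold less often.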